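`Fc1cccc([C:3]2=[CH:9][CH:1]=[CH:5][C@@H:8]2[SiH3:4])c1>>Fc1cccc([C:3]2([SiH3:4])[CH:9]=[CH:1][CH:5]=[CH:8]2)c1`

`F[C:3]1=[CH:9][CH:1]=[CH:5][C@H:8]1[SiH3:4]>>F[C:3]1([SiH3:4])[CH:9]=[CH:1][CH:5]=[CH:8]1`

The pair shown is made of two reactions of a single class: from left to right as drawn, a [1,5]-sigmatropic shift of a silyl group around a cyclopentadiene ring each time.

The single change between the two structures is the group on C3: the 3-fluorophenyl member carries there a phenyl ring that bears one fluorine atom, and the fluoro member carries a fluorine atom directly. On the left-hand side of each reaction stands a cyclopentadiene ring with the silyl group on C8, a ring carbon that also bears a hydrogen. On the right-hand side stands a cyclopentadiene ring in which C3 bears the silyl group as well as the varied group. For both members, the right-hand side has the new bond Si4-C3, and Si4-C8 is lost. Within the ring, C3-C9 drops to a single bond, C1-C5 drops to a single bond, C9-C1 rises to a double bond and C8-C5 rises to a double bond. On the left-hand side, the varied group stands on C3, the carbon that takes the new bond, directly next to C8, the carbon that gives up Si4. On the right-hand side, it shares C3 with Si4. In the fluoro member, the atom bound to C3 is the fluorine itself; in the 3-fluorophenyl member, it is a phenyl carbon, and the fluorine atom stands further off on that ring.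

Structures are not part of the comparison: reactants and products are those optimised at B3LYP-D3(BJ)/def2-SVP for both levels; which member has the lower, that is the more negative, reaction energy is said only for differences above 1.0 kcal/mol; neither the kind of energy nor the medium changes: each number is an electronic reaction energy in the gas phase; for both members the reaction energy is taken between the reactant and the product, each at its lowest located minimum, right-hand side less left-hand side.

At B3LYP-D3(BJ)/def2-SVP the 3-fluorophenyl member shows a reaction energy of 7.5 kcal/mol, the fluoro member one of 9.3 kcal/mol; the difference comes to 1.8 kcal/mol, and the lower value belongs to the 3-fluorophenyl member.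

At B3LYP-D3(BJ)/def2-TZVP, 7.1 kcal/mol is computed as the reaction energy of the 3-fluorophenyl member, 8.2 kcal/mol as that of the fluoro member; the two differ by 1.1 kcal/mol, with the 3-fluorophenyl member the lower.

The difference, the fluoro member's reaction energy less the 3-fluorophenyl member's, is what a formal exchange would cost or give: the fluoro member's reaction forwards together with the 3-fluorophenyl member's backwards.

On going from B3LYP-D3(BJ)/def2-SVP to B3LYP-D3(BJ)/def2-TZVP the reaction energy of the 3-fluorophenyl member shifts by -0.4 kcal/mol, the one of the fluoro member by -1.1 kcal/mol; the difference between the two changes by 0.7 kcal/mol, from +1.8 kcal/mol to +1.1 kcal/mol.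

In this class, where 132 pairs of 107 reactions are counted, a reaction energy shifts by 0.4 kcal/mol in the median, a difference by 0.4 kcal/mol (sizes only); eight in ten differences change by 0.8 kcal/mol at most; a lower member can be named at B3LYP-D3(BJ)/def2-SVP in 112 pairs: at B3LYP-D3(BJ)/def2-TZVP the same member is lower in 101, the other in none, and the call is too close in 11; this pair is part of that count.

If the pair is a new one of this class, the difference at B3LYP-D3(BJ)/def2-TZVP can be put equal to the one at B3LYP-D3(BJ)/def2-SVP, a rule that is off by 0.8 kcal/mol or less eight times out of ten; the ranking is kept in 101 of 112 ranked pairs; in this class one reaction energy alone shifts no more than a difference changes: 0.4 kcal/mol against 0.4 kcal/mol in the median; the accuracy of either level is not what these counts test.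

The rule, applied to this pair, misses by 0.7 kcal/mol, within the 0.8 kcal/mol allowed; at B3LYP-D3(BJ)/def2-SVP as at B3LYP-D3(BJ)/def2-TZVP, the lower reaction energy belongs to the 3-fluorophenyl member.

How often such an estimate holds was counted on some computed cases of the class; for further cases it may hold less often.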